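Look at the reactant, `[CH2:2]=[C:7]([O:3][CH2:8]/[CH:6]=[CH:4]/CC#N)N(C)C`, and read off what sits on the reacting atoms. C7 carries a dimethylamino group, the methylene end C2 and the oxygen O3. O3 is tied to C8, and the chain goes on through C6 to C4, which bears the side chain that ends in the cyano group. Which bonds must change to reach `[CH2:8]=[CH:6][C@H:4](CC#N)[CH2:2][C:7](=[O:3])N(C)C`? C2-C4 forms and O3-C8 breaks. C7-O3 rises to a double bond and so does C8-C6. C2-C7 drops to a single bond, as does C6-C4. The reacting atoms form a ring of six atoms at the transition state, a chair.

What would you expect from the structures alone? The forecaster reasoned that the dimethylamino group on C7 pushes electron density toward C2 and steadies positive character growing at C7. It reasoned that bond making and bond breaking are then well matched, so the climb should come out below that of a plain allyl vinyl ether. The forecaster argued that an amide carbonyl is a strong gain, and it expected a strongly downhill step.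

Now you need an energy, and with it a convention: what follows is electronic energy at ωB97M-V/def2-TZVP on geometries from B3LYP-D3(BJ)/def2-SVP in the gas phase wherever nothing else is named, with each barrier counted from the reactant at its lowest located minimum. The saddle point stands at a barrier of 23.2 kcal/mol in electronic energy above the reactant at its lowest located minimum at ωB97M-V/def2-TZVP//B3LYP-D3(BJ)/def2-SVP in the gas phase. On that height, the blind forecast of 22.0 kcal/mol for the barrier in electronic energy above the reactant at its lowest located minimum at ωB97M-V/def2-TZVP//B3LYP-D3(BJ)/def2-SVP in the gas phase lies 1.2 kcal/mol under the calculated value and counts as a hit.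

How does the figure change with the kind of energy? Zero-point energy is the vibrational energy that a molecule keeps even in its lowest vibrational state. With that term added, going from electronic energy to electronic energy with zero-point energy at B3LYP-D3(BJ)/def2-SVP in the gas phase lowers the barrier, counted from the reactant at its lowest located minimum, by 1.1 kcal/mol. One kind further, going from electronic energy to enthalpy at B3LYP-D3(BJ)/def2-SVP in the gas phase lowers the barrier, counted from the reactant at its lowest located minimum, by 1.5 kcal/mol. In free energy you get a barrier of 23.1 kcal/mol in free energy (harmonic, 1 atm) above the reactant at its lowest located minimum at ωB97M-V/def2-TZVP//B3LYP-D3(BJ)/def2-SVP in the gas phase. With the other handling of the low modes the calculation yields a barrier of 22.6 kcal/mol in free energy (low modes after Grimme, 1 atm) above the reactant at its lowest located minimum at ωB97M-V/def2-TZVP//B3LYP-D3(BJ)/def2-SVP in the gas phase.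

From where else can you count? The path's own end point gives a barrier of 23.2 kcal/mol in electronic energy above the minimum at the reactant end of the path at ωB97M-V/def2-TZVP//B3LYP-D3(BJ)/def2-SVP in the gas phase.

That leaves the two sides of the reaction. The blind forecast of -27.0 kcal/mol for the reaction energy in electronic energy between the separate, relaxed molecules of the two sides at ωB97M-V/def2-TZVP//B3LYP-D3(BJ)/def2-SVP in the gas phase lies 8.6 kcal/mol over the calculated value.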